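`CC(=O)[N-:9]/[N+:8](C)=[N:6]/C.COC[CH:2]=[CH2:5]`

The dipole is the same in both reactions: `C/[N:6]=[N+:8](\C)[N-:9]C(C)=O`, a chain of three nitrogens with the acetyl group on N9, a methyl group on N8 and a methyl group on N6. The formal negative charge sits on N9 and the formal positive charge on N8. The alkene partner has its one group on C2 and ends in the methylene carbon C5. The methoxymethyl member uses `[CH2:5]=[CH:2]COC`, and the cyclopropyl member uses `[CH2:5]=[CH:2]C1CC1`. N6-C5 forms and N9-C2 forms, closing a ring of five atoms. The group that varies stands directly on C2, a reacting atom, next to the acylated N9 in the product.

From the structures alone, one would expect this group to act through the alkene. The forecaster reasoned that the cyclopropyl group would raise the alkene's occupied frontier orbital by conjugation of its bent ring bonds. That should help a dipole that was thought to react by electron flow from alkene to dipole. The forecaster thought the methoxymethyl group would offer no conjugation and would slightly weaken the alkene as a donor. The forecaster also expected partial positive character at C2 to be stabilised better by the cyclopropyl group. The forecaster expected the cyclopropyl member to have the lower barrier, and it guessed a definite size for the gap.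

The level is ωB97M-V/def2-TZVP//B3LYP-D3(BJ)/def2-SVP in the gas phase and the energies are given in electronic energy, unless something else is named; a barrier is counted from the separated molecules. On the direction of the effect: the blind forecast that the cyclopropyl member would have the lower barrier holds: the barrier in electronic energy above the separated molecules at ωB97M-V/def2-TZVP//B3LYP-D3(BJ)/def2-SVP in the gas phase for the methoxymethyl member, 13.5 kcal/mol, is higher than that for the cyclopropyl member, 12.4 kcal/mol. The blind forecast of 1.5 kcal/mol for the gap by which the cyclopropyl member would lie below the other, both barriers taken in electronic energy above the separated molecules at ωB97M-V/def2-TZVP//B3LYP-D3(BJ)/def2-SVP in the gas phase, came out 0.4 kcal/mol too large, which counts as a hit. In the calculation, the barrier in electronic energy above the separated molecules at ωB97M-V/def2-TZVP//B3LYP-D3(BJ)/def2-SVP in the gas phase of the methoxymethyl member lies 1.1 kcal/mol above that of the cyclopropyl member.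

Now the transition states. Each is exo, with the reacting atoms in a ring of five atoms. The bond to ask about next is N9-C2, on the carbon that carries the group, and then N6-C5 at the methylene end. Bond orders are Wiberg bond orders in the IAO basis, at B3LYP-D3(BJ)/def2-SVP. The two members are about the same in the mean share of their change in bond order that the two forming bonds have made, the share of its change in bond order that N6-C5 has made, the share of its change in bond order that N9-C2 has made and the synchronicity, all at the transition state.

Where the step ends: the reaction energy in electronic energy between the separate, relaxed molecules of the two sides at ωB97M-V/def2-TZVP//B3LYP-D3(BJ)/def2-SVP in the gas phase for the cyclopropyl member, -53.5 kcal/mol, and that for the methoxymethyl member, -53.8 kcal/mol, are about the same.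

One more look at the barriers, taken from the geometry optimisation itself: the barrier in electronic energy above the separated molecules at B3LYP-D3(BJ)/def2-SVP in the gas phase for the cyclopropyl member, 5.2 kcal/mol, and that for the methoxymethyl member, 5.6 kcal/mol, are about the same.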